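Notes to self on this series, so I can read it cold later. Start with what sits on the reacting atoms. The phenyl member is drawn as `c1ccc([C:8]#[N+:1][CH2-:4])cc1.C[N:2]=[CH2:3]>>C[N:2]1[CH2:4][N:1]=[C:8](c2ccccc2)[CH2:3]1`. C8 carries the phenyl ring, N1 stands between C8 and the methylene end C4, and the other reactant, `[CH2:3]=[N:2]C`, brings its own methylene end C3 and N2 with a methyl group on it. C8-C3 and C4-N2 form, N1-C8 drops from a triple to a double bond, and C3-N2 drops to a single bond. The product `CN1CN=C(c2ccccc2)C1` is drawn with a five-membered ring.

Across the five members, only the group on C8 changes. C3 and C4 stay methylene carbons, and N2 keeps its methyl group. The varied group therefore sits directly on an atom that gains a new bond. As drawn, the members fall into three groups. Phenyl and 4-fluorophenyl, `[CH2-:4][N+:1]#[C:8]c1ccc(F)cc1`, both put a six-membered ring on C8, and the fluorine stands on the ring carbon opposite the point of attachment. Ethyl, `[CH2-:4][N+:1]#[C:8]CC`, and methyl, `[CH2-:4][N+:1]#[C:8]C`, put a saturated carbon chain there. The hydrogen member, `[CH:8]#[N+:1][CH2-:4]`, has a bare hydrogen on C8.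

Open questions: how high is the barrier for each of these, and what else changes from member to member?

The level is ωB97M-V/def2-TZVP//B3LYP-D3(BJ)/def2-SVP in the gas phase and the energies are given in electronic energy, unless something else is named; a barrier is counted from the separated molecules. For the two with a ring on C8, the barrier in electronic energy above the separated molecules at ωB97M-V/def2-TZVP//B3LYP-D3(BJ)/def2-SVP in the gas phase for the phenyl member, 5.0 kcal/mol, and that for the 4-fluorophenyl member, 5.1 kcal/mol, are about the same. Turning to the saturated chains, the calculation finds a barrier for the ethyl member of 5.0 kcal/mol in electronic energy above the separated molecules at ωB97M-V/def2-TZVP//B3LYP-D3(BJ)/def2-SVP in the gas phase. Now methyl goes beside hydrogen: the barrier in electronic energy above the separated molecules at ωB97M-V/def2-TZVP//B3LYP-D3(BJ)/def2-SVP in the gas phase for the hydrogen member, 6.1 kcal/mol, and that for the methyl member, 5.3 kcal/mol, are about the same. All five members lie within a range of 1.1 kcal/mol between the lowest and the highest value of the barrier in electronic energy above the separated molecules at ωB97M-V/def2-TZVP//B3LYP-D3(BJ)/def2-SVP in the gas phase in the series.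

What about the energy of the whole reaction, from reactants to ring? In rising order of the reaction energy in electronic energy between the separate, relaxed molecules of the two sides at ωB97M-V/def2-TZVP//B3LYP-D3(BJ)/def2-SVP in the gas phase: the ethyl member, -70.0 kcal/mol, and the methyl member, -70.0 kcal/mol, and the phenyl member, -69.7 kcal/mol, and the 4-fluorophenyl member, -69.5 kcal/mol, about the same; the hydrogen member, -67.6 kcal/mol.

Now the geometry at the saddle point. How far apart are C4 and N2 there? In rising order of the length of C4-N2 at the transition state: the hydrogen member, 2.32 Å; the 4-fluorophenyl member, 2.37 Å, and the phenyl member, 2.38 Å, and the ethyl member, 2.40 Å, and the methyl member, 2.40 Å, about the same.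

For the next two questions, by bond order is meant the Wiberg bond order in the IAO basis, by charge the IAO charge, at B3LYP-D3(BJ)/def2-SVP. C8 holds the varied group, and its charge is the one to read here. In rising order of the charge on C8 at the transition state: the hydrogen member, -0.14 e; the 4-fluorophenyl member, 0.00 e, and the phenyl member, 0.00 e, about the same; the ethyl member, 0.03 e, and the methyl member, 0.04 e, about the same.

Last question: how far have the two new bonds come? In the hydrogen member, C8-C3 has made 29% of its change in bond order at the transition state of the hydrogen member, and C4-N2 has made 24% of its change in bond order. C8-C3 and C4-N2 are about equally far along at the transition state of the hydrogen member. Over in the phenyl member, C8-C3 has made 29% of its change in bond order at the transition state of the phenyl member, and C4-N2 has made 22% of its change in bond order. The transition state is early in all five members.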